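`C[Si](C)(C)[C@H:3]1[CH:9]=[CH:7][CH2:8]1`

The bonds to account for are C3-C8, which has to break, and C3-C9, C7-C8 and C9-C7, which change their order, in the reaction `C[Si](C)(C)[C@H:3]1[CH:9]=[CH:7][CH2:8]1>>C[Si](C)(C)/[CH:3]=[CH:9]\[CH:7]=[CH2:8]`. As drawn, from left to right, this step is an electrocyclic ring opening of a cyclobutene. The reactant holds a four-membered ring of carbon atoms alone, with C3, C9, C7 and C8 in that sequence around it. C9 and C7 are the two alkene carbons, each bearing one hydrogen, and C9-C7 is the sole double bond of the ring. C8 is a methylene carbon, with two hydrogens and ring bonds to C7 and C3. C3 is the saturated ring carbon that carries the substituent: it bears one hydrogen and a trimethylsilyl group, and it is a stereocentre, drawn with one defined configuration. C8 carries no substituent, and the two ends of the bond that breaks therefore differ as drawn. The silicon atom stands outside the ring, and neither its bonds nor the bonds to hydrogen change. In the step, C3-C8 breaks and the ring is lost. C9-C7 drops to a single bond, while C3-C9 rises to a double bond and C7-C8 rises to a double bond. No bond forms between atoms that are unbonded in the reactant. What is new in the product is an open chain with double bonds at C3-C9 and C7-C8: C3 is now an alkene carbon bearing the trimethylsilyl group and one hydrogen, its stereocentre is gone, C8 is a terminal methylene, and across C3-C9 the trimethylsilyl group and C7 are drawn cis. B3LYP-D3(BJ)/def2-SVP for energies, geometries and harmonic frequencies alike, an ideal gas at 298.15 K and 1 atm; in this class one molecule passes through the saddle point, and barriers count from the reactant at its lowest located minimum. The Gibbs free energy of activation is the electronic barrier plus the changes in zero-point energy and thermal enthalpy, plus the entropy term, which is minus the temperature times the change in entropy. This reaction's barrier: 31.6 kcal/mol in electronic energy, 30.5 kcal/mol in free energy; the correction is -1.1 kcal/mol. Four in five of 208 counted reactions of the class show a correction from -2.5 kcal/mol to -1.3 kcal/mol, median -1.8 kcal/mol; here it lies over that range. What to try on a further reaction of the class: take off 1.8 kcal/mol, allow a margin of 0.7 kcal/mol; at least four cases in five stayed inside that. Here: 29.8 kcal/mol with the median correction, 30.5 kcal/mol by the calculation: 0.7 kcal/mol apart, inside the margin; the margin is the longer of that range's two sides from the median, so a reaction beyond the end nearer the median can still lie inside it.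

How often such an estimate holds was counted on some computed cases of the class; for further cases it may hold less often.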